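On seeing `C[C:5](=[O:8])[N:6](C)[SiH2:9]c1ccncc1>>C/[C:5]([O:8][SiH2:9]c1ccncc1)=[N:6]\C`, the forecaster thought of a silicon atom that leaves the nitrogen and attaches to the carbonyl oxygen in one motion. As drawn, from left to right, this step is a 1,3-shift of a silyl group from nitrogen to oxygen.

The drawings fix what has to change. Si9 carries two hydrogens and a pyridyl ring, joined at the ring carbon opposite the ring nitrogen, and on the left it is bonded to N6. N6 also bears a methyl group and the carbonyl carbon C5, which carries a methyl group of its own and a double bond to O8. On the right, C5 keeps its methyl group and stays joined to both N6 and O8. Si9-O8 forms and Si9-N6 breaks. N6-C5 rises to a double bond, and C5-O8 drops to a single bond. The pyridyl ring and the two hydrogens on silicon stand the same in both drawings.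

The forecaster pictured the silicon passing through a small ring of Si9, N6, C5 and O8. Silicon should manage this by expanding its coordination, so the motion should be concerted. The forecaster reasoned that the price would lie in the small ring and in loosening a strong silicon-nitrogen bond while the silicon-oxygen bond was still long. The forecaster thought that the methyl group on N6 would push electron density toward the carbonyl, and that this would help O8 reach silicon. The pyridyl ring should make silicon a better acceptor for the incoming oxygen. The forecaster judged that moving the double bond from oxygen to nitrogen would be cheap. The forecaster concluded with one firm figure for the barrier. The two silicon bonds should be stretched to a like extent at the saddle point. The forecaster expected Si9-O8 to be the shorter of the two because a silicon-oxygen bond should be intrinsically shorter. The forecaster concluded that the transition state would be central, since reactant and product should lie close in energy and the bond changes should be synchronous.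

How high is the climb? What follows is electronic energy at ωB97M-V/def2-TZVP on geometries from B3LYP-D3(BJ)/def2-SVP in the gas phase, with each barrier counted from the reactant at its lowest located minimum, wherever nothing else is named. The calculation gives a barrier of 11.3 kcal/mol at ωB97M-V/def2-TZVP//B3LYP-D3(BJ)/def2-SVP in the gas phase, in electronic energy, above the reactant at its lowest located minimum. The blind forecast of 24.0 kcal/mol for the barrier in electronic energy above the reactant at its lowest located minimum at ωB97M-V/def2-TZVP//B3LYP-D3(BJ)/def2-SVP in the gas phase came out 12.7 kcal/mol too high. For the step as a whole there is a reaction energy of 3.9 kcal/mol at ωB97M-V/def2-TZVP//B3LYP-D3(BJ)/def2-SVP in the gas phase, in electronic energy, between the reactant and the product, each at its lowest located minimum. The path has a single stage.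

What lengths does the path hold for the two bonds at silicon? For the new bond, the computed path has Si9-O8 at 1.71 Å at the product end of the path and Si9-O8 at 1.91 Å at the transition state. The forecast of 1.95 Å for Si9-O8 came out 0.04 Å too long, which counts as a hit. For the bond to nitrogen, the optimised structures have Si9-N6 at 1.79 Å at the reactant end of the path and Si9-N6 at 2.04 Å at the transition state. The forecast of 2.08 Å for Si9-N6 came out 0.04 Å too long, which counts as a hit.

Lengths are one measure of the saddle point, and the electron distribution gives another. By bond order is meant the Wiberg bond order in the IAO basis, by charge the IAO charge, at B3LYP-D3(BJ)/def2-SVP. The two bonds at silicon come with a bond order of 0.47 for Si9-O8 at the transition state and a bond order of 0.44 for Si9-N6. Around the carbonyl carbon, the same structure has a bond order of 1.56 for N6-C5 and a bond order of 1.26 for C5-O8.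

The atoms that trade partners can be followed one by one. The silicon atom carries 0.88 e on Si9 at the reactant end of the path and 0.92 e on Si9 at the transition state. The nitrogen it leaves has -0.43 e on N6 at the reactant end of the path and -0.34 e on N6 at the transition state. The oxygen it reaches has -0.49 e on O8 at the reactant end of the path and -0.54 e on O8 at the transition state.

Where on the path, then, does the saddle point stand? Si9-O8 stands at 62% of its change in bond order, and Si9-N6 stands at 48% of its change in bond order. On average the two forming and breaking bonds stand at 55% of their change in bond order. The blind forecast that the transition state would be central holds: this is a central transition state.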